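A: How high is the barrier when a pyridone trades protons with this tetrahedral adduct?

B: Draw the step for me.

A: Here it is, with labels on the reacting atoms: `FC(F)(F)CO[C@](C1=CC([C@H]2[C@H](C=C(C=C2)O)O1)=O)([O-:7])[NH2+:1]CCC.[nH:3]1[c:10](=[O:9])cccc1>>O1C([C@@](OCC(F)(F)F)([OH:7])[NH:1]CCC)=CC(=O)[C@H]2[C@@H]1C=C(C=C2)O.[c:10]1(cccc[n:3]1)[OH:9]`. The step is a proton relay through 2-pyridone that turns a zwitterionic tetrahedral adduct into the neutral form.

B: Which bonds have to change?

A: Two bonds form, O7-H3 and H1-O9. Two bonds break, N1-H1 and N3-H3.

B: What sits on those atoms?

A: In the substrate, N1 bears a formal positive charge, a propyl group and two hydrogens, and H1 is one of those hydrogens. O7 bears a formal negative charge. N1 and O7 share one tetrahedral carbon, which also carries a trifluoroethoxy group and a ring carbon. In the pyridone, H3 sits on the ring nitrogen N3, and O9 is the carbonyl oxygen on C10, the ring neighbour of N3.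

B: In the products, then, O7 bears the former H3, O9 is a hydroxyl oxygen bearing the former H1, and N3 is a bare ring nitrogen. Where do H3 and H1 stand at the saddle point?

A: The computed saddle point shows lengths of 1.34 Å for O7-H3 and 1.17 Å for H1-O9 and 1.34 Å for N1-H1 and 1.16 Å for N3-H3 at the saddle.

B: What are the two breaking bonds in the reactants?

A: They show an N1-H1 distance of 1.05 Å at the start of the path and N3-H3 at 1.05 Å in the path's first minimum.

B: And the two new bonds in the products?

A: There the computation returns O7-H3 of length 1.00 Å at the product end and H1-O9 at 0.99 Å in the path's last minimum.

B: How much bonding does each hydrogen share with its two neighbours at the saddle point?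

A: Here Wiberg bond orders are those of GFN2-xTB. Around H1 the computation shows a bond order of 0.37 for N1-H1 in the transition structure and a bond order of 0.49 for H1-O9. Around H3 there is a bond order of 0.59 for N3-H3 and a bond order of 0.29 for O7-H3.

B: O9 is drawn as a carbonyl oxygen on one side and a hydroxyl oxygen on the other. What does its bond to C10 show?

A: The same structure carries a bond order of 1.31 for O9-C10.

B: Back to my opening question, then. How high is it?

A: The source of both geometries and energies is OrbMol v2 (a neural network potential). For the energies, the scale is gas-phase electronic energy, from the path's first minimum, unless noted; in that minimum the molecules lie together as a single complex. This step has a barrier that comes to 5.6 kcal/mol. The barrier belongs to a single initial conformer.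

B: And where do the products lie?

A: For them the calculation shows a reaction energy that comes to -2.6 kcal/mol between the two end minima, the products staying together as one complex. The potential was fitted to ωB97M-V/def2-TZVPD. To agree with DFT on similar steps, the energy of the saddle point was lowered by three tenths of a kcal/mol.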